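`O=C[c:3]1nc[cH:7][n:8][n:9]1.CC(C)(C=O)[C:5]#[CH:4]`

The bonds to make and break are C3-C5, C7-C4, C3-N9 and N8-C7, in the reaction `O=C[c:3]1nc[cH:7][n:8][n:9]1.CC(C)(C=O)[C:5]#[CH:4]>>CC(C)(C=O)[c:5]1[c:3](C=O)nc[cH:7][cH:4]1.[N:8]#[N:9]`.

The step drawn here, read from left to right, is a Diels-Alder reaction of a triazine or pyridazine with an alkyne in which dinitrogen leaves in the same kinetic step. From the saddle point the path followed at this level leads down to the aromatic ring and dinitrogen and passes the bicyclic adduct's geometry without stopping at a minimum.

What are the two molecules on the left? `O=C[c:3]1nc[cH:7][n:8][n:9]1` is a triazine: a six-membered ring with three nitrogen atoms and an aldehyde group on one ring carbon. That carbon is C3, bonded to N9; N9 is bonded to N8, and N8 to C7, which carries a hydrogen. Its partner `[CH:4]#[C:5]C(C)(C)C=O` is a terminal alkyne, with C4 carrying a hydrogen and joined by a triple bond to C5. C5 carries a carbon that bears two methyl groups and a second aldehyde group.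

Which atoms are joined, and which are parted? C3-C5 forms, between the ring carbon with the aldehyde group and the alkyne carbon with the substituent. C7-C4 forms, between two carbons that each carry a hydrogen. C3-N9 breaks, and N8-C7 breaks.

What stands on the right? `CC(C)(C=O)[c:5]1[cH:4][cH:7]cn[c:3]1C=O` is a pyridine, a six-membered ring with one nitrogen atom. Its ring runs C3, C5, C4, C7, with the substituents of C3 and C5 on adjacent carbons. C5-C4, the triple bond of the alkyne, is a ring bond here. `[N:8]#[N:9]` is dinitrogen: N8 and N9 joined by a triple bond, with no bond to carbon.

By reaction energy is meant the difference between the separate, relaxed molecules of the two sides; the geometries come from B3LYP-D3(BJ)/def2-SVP and stay the same at both levels; all energies are electronic energies in the gas phase. From M06-2X/def2-TZVP to ωB97M-V/def2-TZVP this step's reaction energy goes from -101.9 kcal/mol to -103.1 kcal/mol: a shift of -1.2 kcal/mol. Among the 296 steps counted for this class, the same change of level shifts the reaction energy by -1.4 kcal/mol in the median, by -1.8 kcal/mol to -0.9 kcal/mol in eight of ten; among those counted, this step lies inside that span. Given a further step of the class, the estimate of the reaction energy at ωB97M-V/def2-TZVP is the value at M06-2X/def2-TZVP less 1.4 kcal/mol, give or take 0.5 kcal/mol, that span's farthest reach from its median; the margin tells how well the one level can stand in for the other in this class, not how accurate either is. For this step the rule yields -101.9 kcal/mol less 1.4 kcal/mol, that is -103.3 kcal/mol, against -103.1 kcal/mol at ωB97M-V/def2-TZVP, 0.2 kcal/mol away, inside the margin; without the median shift the two values lie 1.2 kcal/mol apart.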